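Student: How close can somebody come to the barrier and the transition state of this ring closure from the drawing alone?

Let us begin with what the forecaster had on the table. It saw the open chain `C[C:7](/[N:4]=[CH:9]/O)=[C:5](\C)N`, the ring `C[C:7]1=[N:4][CH:9](O)[C:5]1(C)N`, the list of the bonds that change, and the questions put to it. It saw no number from any calculation.

The drawings say this much. C5 is joined to C7, C7 to N4, and N4 to C9, so the reacting atoms are a chain of four. C5 carries an amino group and a methyl group, C7 carries a methyl group, and C9 carries a hydroxy group. The bond C5-C9 forms and gives a ring of four atoms. C7-C5 drops to a single bond, C7-N4 rises to a double bond, and C9-N4 drops to a single bond. Nothing breaks.

Now the reasoning. The forecaster reasoned that closing a four-membered ring from an open conjugated chain should cost energy, and that the ring should therefore lie above the chain. From that it expected a transition state that looks like the ring, so it guessed a late position and expected the two chain ends to stand close already. On the barrier, the forecaster thought that the amino group would let C5 push toward C9 (a mistake, since that group makes the far alkene carbon, C7, the nucleophilic one), and that the hydroxy group and N4 would make C9 ready to accept. It expected this supposed pairing to take something off the cost of the closure, while the price of the small ring would keep the barrier large.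

What does the calculation give? At the saddle point it finds C5-C9 measuring 2.12 Å at the transition state, against C5-C9 measuring 1.57 Å at the product end of the path. To say how far the new bond has come we need a convention: the charges are IAO charges and the bond orders are of Wiberg's kind, in the IAO basis, at B3LYP-D3(BJ)/def2-SVP. By that count, C5-C9 has made 50% of its change in bond order at the transition state. The other three bonds of the ring show a C7-C5 bond order of 1.23, a C7-N4 bond order of 1.53 and a C9-N4 bond order of 1.26. As for the course of the path, the path runs in one stage.

For the energies one more convention is needed: unless something else is named, an energy here is an electronic energy at M06-2X/def2-TZVP on geometries from B3LYP-D3(BJ)/def2-SVP in the gas phase, and a barrier is counted from the minimum at the reactant end of the path. The calculation gives a barrier of 47.6 kcal/mol in electronic energy above the minimum at the reactant end of the path at M06-2X/def2-TZVP//B3LYP-D3(BJ)/def2-SVP in the gas phase. For the step from chain to ring it gives a reaction energy of 14.7 kcal/mol in electronic energy between the minima at the two ends of the path at M06-2X/def2-TZVP//B3LYP-D3(BJ)/def2-SVP in the gas phase.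

Now the guesses, one at a time. On the distance between the chain ends: the blind forecast of 2.05 Å for C5-C9 at the transition state came out 0.07 Å too short, which counts as a hit. On the place of the saddle point along the path: the blind forecast that the transition state would be late does not hold: the transition state is central. On the height of the climb: the blind forecast of 38.0 kcal/mol for the barrier in electronic energy above the minimum at the reactant end of the path at M06-2X/def2-TZVP//B3LYP-D3(BJ)/def2-SVP in the gas phase came out 9.6 kcal/mol too low.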